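Notes for later, reading the groups off the drawing: `[CH2:3]=[S+:4][O-:5].CC(C)(C)C(=O)[CH:7]=[CH2:8]>>CC(C)(C)C(=O)[C@H:7]1[CH2:3][S:4][O:5][CH2:8]1`. The step drawn here, read from left to right, is a 1,3-dipolar cycloaddition of a sulfine (a thiocarbonyl oxide) to an alkene. On the left, the sulfine `[CH2:3]=[S+:4][O-:5]` is a three-atom chain: C3 is a bare methylene carbon doubly bonded to S4, and S4 carries the formal positive charge and is singly bonded to O5, which carries the formal negative charge. Its partner `[CH2:8]=[CH:7]C(=O)C(C)(C)C` is a ketone with a tert-butyl group on one side of the carbonyl and a vinyl group on the other. C7 bears one hydrogen and the carbonyl carbon, and C8 is a terminal methylene joined to C7 by the double bond. On the right stands `CC(C)(C)C(=O)[C@@H:7]1[CH2:8][O:5][S:4][CH2:3]1`, with a saturated five-membered ring that runs C7, C3, S4, O5, C8 and back to C7. Two bonds are new: C3-C7 joins the methylene carbon of the sulfine to the alkene carbon bearing the carbonyl, and O5-C8 joins the oxygen to the terminal alkene carbon. C3-S4 drops to a single bond, and C7-C8 drops to a single bond. S4 and O5 carry no formal charge in the product. There, C7 is a stereocentre, bonded to C3, C8, the carbonyl carbon and one hydrogen. Reaction energies are differences between the separate, relaxed molecules of the two sides; one set of geometries, optimised at B3LYP-D3(BJ)/def2-SVP, serves both levels; the comparison is of electronic energies in the gas phase. For this step the calculation gives a reaction energy of -43.9 kcal/mol at B3LYP-D3(BJ)/def2-SVP and of -35.0 kcal/mol at ωB97M-V/def2-TZVP: a shift of +8.9 kcal/mol. Within the class, over 512 counted steps, the median shift is +8.1 kcal/mol and eight of ten fall between +6.5 kcal/mol and +9.6 kcal/mol; among those counted, this step lies inside that span. With a further step of this class in hand, add 8.1 kcal/mol to its reaction energy at B3LYP-D3(BJ)/def2-SVP to estimate the one at ωB97M-V/def2-TZVP; 1.6 kcal/mol is the margin, that span's farthest reach from its median; it is the shift's spread that the margin measures: how near either level comes to the true value is another matter. Applied to this step, the rule turns -43.9 kcal/mol into -35.8 kcal/mol (plus 8.1 kcal/mol); the value computed at ωB97M-V/def2-TZVP is -35.0 kcal/mol; the two values lie 0.8 kcal/mol apart, inside the margin.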